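I start with what is drawn: `CC(=O)/[CH:5]=[N+:1](/C)[O-:2].CCC[CH:6]=[CH2:3]>>CCC[C@@H:6]1[C@@H:5](C(C)=O)[N:1](C)[O:2][CH2:3]1`. C5 carries an acetyl group and one hydrogen. N1 carries a methyl group and O2. The alkene has a propyl group on C6 and only hydrogens on C3.

As drawn, from left to right, this step is a 1,3-dipolar cycloaddition of a nitrone to an alkene.

C5-C6 forms and O2-C3 forms. C5-N1 drops to a single bond, and C6-C3 drops to a single bond. The product holds a ring of five atoms.

The forecaster reasoned that the acetyl group would lower the frontier orbital energies of the nitrone. It reasoned that the propyl group would raise the filled orbital of the alkene slightly. The forecaster expected the barrier to sit somewhat below that of an unactivated nitrone with ethylene. The forecaster reasoned that the two new sigma bonds would outweigh the lost pi bonds. It argued that the lost conjugation between the acetyl group and C5 would temper that gain.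

Now I fix my terms. What follows is electronic energy at ωB97M-V/def2-TZVP on geometries from B3LYP-D3(BJ)/def2-SVP in the gas phase, with each barrier counted from the separated molecules, wherever nothing else is named. I commit to the height first. The calculation finds a barrier of 14.4 kcal/mol above the separated molecules, in electronic energy at ωB97M-V/def2-TZVP//B3LYP-D3(BJ)/def2-SVP in the gas phase. On the height of this climb, the blind forecast of 16.0 kcal/mol for the barrier in electronic energy above the separated molecules at ωB97M-V/def2-TZVP//B3LYP-D3(BJ)/def2-SVP in the gas phase was 1.6 kcal/mol too high, which counts as a hit.

I move off the bare electronic energy and keep the same saddle point. The first stop is a barrier of 15.7 kcal/mol above the separated molecules, in electronic energy with zero-point energy at ωB97M-V/def2-TZVP//B3LYP-D3(BJ)/def2-SVP in the gas phase. Next stands a barrier of 15.1 kcal/mol above the separated molecules, in enthalpy at ωB97M-V/def2-TZVP//B3LYP-D3(BJ)/def2-SVP in the gas phase. Then I reach a barrier of 28.7 kcal/mol above the separated molecules, in free energy (harmonic, 1 atm) at ωB97M-V/def2-TZVP//B3LYP-D3(BJ)/def2-SVP in the gas phase.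

Low modes after Grimme means this: each vibration gets an entropy between that of a harmonic oscillator and that of a free rotor, the softer the vibration the closer to the rotor, while zero-point energy and enthalpy stay harmonic. That treatment brings a barrier of 29.3 kcal/mol above the separated molecules, in free energy (low modes after Grimme, 1 atm) at ωB97M-V/def2-TZVP//B3LYP-D3(BJ)/def2-SVP in the gas phase.

The standard state is my last switch. The harmonic figure becomes a barrier of 26.8 kcal/mol above the separated molecules, in free energy (harmonic, 1 M) at ωB97M-V/def2-TZVP//B3LYP-D3(BJ)/def2-SVP in the gas phase. The low-mode figure becomes a barrier of 27.4 kcal/mol above the separated molecules, in free energy (low modes after Grimme, 1 M) at ωB97M-V/def2-TZVP//B3LYP-D3(BJ)/def2-SVP in the gas phase.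

Now I keep the geometries and change the method. The barrier in electronic energy above the separated molecules in the gas phase, always with the saddle point and the minima on both sides as optimised at B3LYP-D3(BJ)/def2-SVP, comes to 10.6 kcal/mol at B3LYP-D3(BJ)/def2-SVP, 9.2 kcal/mol at PBE0-D3(BJ)/def2-SVP, 12.3 kcal/mol at ωB97X-D/def2-SVP and 14.4 kcal/mol at ωB97M-V/def2-TZVP. I check two of these against the level of the geometry. In the first case, going from B3LYP-D3(BJ)/def2-SVP to PBE0-D3(BJ)/def2-SVP//B3LYP-D3(BJ)/def2-SVP, in electronic energy in the gas phase, lowers the barrier, counted from the separated molecules, by 1.4 kcal/mol. In the second case, going from B3LYP-D3(BJ)/def2-SVP to ωB97X-D/def2-SVP//B3LYP-D3(BJ)/def2-SVP, in electronic energy in the gas phase, raises the barrier, counted from the separated molecules, by 1.7 kcal/mol.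

Last, I put a continuum around the molecules. First, the barrier, counted from the separated molecules, rises by 2.1 kcal/mol on the way from the gas phase into a conductor-like polarizable continuum model of acetonitrile, at B3LYP-D3(BJ)/def2-SVP, in electronic energy. Then, the barrier, counted from the separated molecules, rises by 2.2 kcal/mol on the way from the gas phase into the SMD (solvation model based on density) continuum model of acetonitrile, at B3LYP-D3(BJ)/def2-SVP, in electronic energy. Next, the barrier, counted from the separated molecules, rises by 1.2 kcal/mol on the way from the gas phase into a conductor-like polarizable continuum model of toluene, at B3LYP-D3(BJ)/def2-SVP, in electronic energy. Finally, the barrier, counted from the separated molecules, rises by 1.8 kcal/mol on the way from the gas phase into the SMD (solvation model based on density) continuum model of toluene, at B3LYP-D3(BJ)/def2-SVP, in electronic energy.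

Now I look at where the step leads. The path ends on a reaction energy that comes to -27.7 kcal/mol between the minima at the two ends of the path, in electronic energy at ωB97M-V/def2-TZVP//B3LYP-D3(BJ)/def2-SVP in the gas phase. The geometry's own level gives a reaction energy that comes to -20.6 kcal/mol between the minima at the two ends of the path, in electronic energy at B3LYP-D3(BJ)/def2-SVP in the gas phase. The full comparison gives a reaction energy that comes to -32.6 kcal/mol between the separate, relaxed molecules of the two sides, in electronic energy at ωB97M-V/def2-TZVP//B3LYP-D3(BJ)/def2-SVP in the gas phase. The blind forecast of -29.0 kcal/mol for the reaction energy in electronic energy between the separate, relaxed molecules of the two sides at ωB97M-V/def2-TZVP//B3LYP-D3(BJ)/def2-SVP in the gas phase was 3.6 kcal/mol too high.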